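Which groups sit on or next to the reacting atoms of `[BH3-:5][NH3+:7].FC(F)[C:4](c1ccccc1Cl)=[O:3]>>[BH2:5][NH2:7].FC(F)[C@H:4](c1ccccc1Cl)[OH:3]`?

The step drawn here, read from left to right, is a transfer of two hydrogens from an amine borane to a carbonyl group.

In the amine borane `[BH3-:5][NH3+:7]`, B5 and N7 are joined. B5 carries H5 and two further hydrogens, and it bears a formal negative charge. N7 carries H7 and two further hydrogens, and it bears a formal positive charge. In the ketone `[O:3]=[C:4](c1ccccc1Cl)C(F)F`, the carbonyl carbon C4 carries a difluoromethyl group and a benzene ring, and that ring has a chlorine on the carbon next to the point of attachment.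

Which hydrogen goes to which atom? H5 passes from boron to carbon: B5-H5 breaks and H5-C4 forms. H7 passes from nitrogen to oxygen: H7-N7 breaks and H7-O3 forms. C4-O3 drops to a single bond.

What stands on the product side? In `[BH2:5][NH2:7]`, B5 is joined to N7, each carries two hydrogens, and both are drawn uncharged. In the alcohol `[OH:3][C@@H:4](c1ccccc1Cl)C(F)F`, C4 is a stereocentre, drawn with one configuration.

Nothing was optimised in a solvent model: the gas-phase geometries are kept, and the energy in such a model is computed on them as they are; all barriers rest on electronic energies from B3LYP-D3(BJ)/def2-SVP; every barrier is taken from the separated molecules. The barrier of this step is 3.0 kcal/mol in a conductor-like polarizable continuum model of acetonitrile, 4.3 kcal/mol in the SMD (solvation model based on density) continuum model of acetonitrile: a change of +1.3 kcal/mol. Taking the 292 counted steps of the class together, the median of the shifts is +1.4 kcal/mol, and +1.1 kcal/mol to +1.6 kcal/mol is the span of eight in ten; this step is one of the counted; it lies within that span. Turning to a further step of this class, add 1.4 kcal/mol to the value in the conductor-like model of acetonitrile, and the result estimates that step's barrier in the SMD model of acetonitrile, plus or minus 0.3 kcal/mol (so far does the span reach from its median); no error of a continuum model is in that margin, only the spread of the shift. Carried out on this step, the rule gives 3.0 kcal/mol plus 1.4 kcal/mol, that is 4.4 kcal/mol, and the calculation in the SMD model of acetonitrile has 4.3 kcal/mol, and that leaves 0.1 kcal/mol, inside the margin; with nothing added the gap would be 1.3 kcal/mol.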